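I start with the bonds in `CC(=O)[C:3]#[N+:1][N-:2]C.FC(F)(F)[N:5]=[CH2:8]>>CC(=O)[C:3]1=[N:1][N:2](C)[CH2:8][N:5]1C(F)(F)F`: C3-N5 and N2-C8 have to form, and none has to break outright. N5-C8 drops to a single bond. C3-N1 goes from triple to double as drawn. As drawn, from left to right, this step is a 1,3-dipolar cycloaddition of a nitrile imine to an imine. Partner A is `C[N-:2][N+:1]#[C:3]C(C)=O`, which bears N1, N2 and C3, and partner B is `[CH2:8]=[N:5]C(F)(F)F`, which bears N5 and C8. Now I look at what sits on the reacting atoms. C3 carries the acetyl group. N2 carries a methyl group. N5 carries the trifluoromethyl group. C8 is a plain methylene end. I count five ring atoms in the product: C3, N1, N2, C8 and N5.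

Geometry comes next. How long are the new bonds at the saddle point? The optimised structure has 2.32 Å for C3-N5 and 2.18 Å for N2-C8 at the transition state. I compare the closed ring, which has a C3-N5 distance of 1.44 Å at the product end of the path and an N2-C8 distance of 1.46 Å. Does the crossing involve both new bonds? The saddle point has a single imaginary frequency of 237i cm-1. Of the stretching of the two forming bonds in the imaginary mode, C3-N5 makes up 57%, and of the stretching of the two forming bonds in the imaginary mode, N2-C8 makes up 43%.

I need a common measure now. Charges are IAO charges and bond orders are Wiberg bond orders in the IAO basis, at B3LYP-D3(BJ)/def2-SVP. How far have the new bonds come? The two forming bonds have made 24% of their change in bond order on average at the transition state. I check the old bonds too. Here I read a bond order of 2.08 for C3-N1 and a bond order of 1.62 for N5-C8. Where on the path am I? This is an early transition state.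

Which partner gives electrons? Partner A has given up 0.15 e of charge at the transition state, and partner B has taken up 0.15 e of charge at the transition state. I check this on N5, setting N5 with a charge of -0.30 e at the reactant end of the path beside N5 with a charge of -0.36 e at the transition state.

Now I turn to energies. What follows is electronic energy at ωB97M-V/def2-TZVP on geometries from B3LYP-D3(BJ)/def2-SVP in the gas phase wherever nothing else is named, with each barrier counted from the complex of the two partners. What does it cost to bend each partner into shape? The electronic distortion energy of partner A at B3LYP-D3(BJ)/def2-SVP in the gas phase, 11.8 kcal/mol, is larger than that of partner B, 4.7 kcal/mol. What do the two bent partners offer each other? The calculation gives an electronic interaction energy of -20.4 kcal/mol between the two distorted partners at the transition state at B3LYP-D3(BJ)/def2-SVP in the gas phase. How high is the climb? The computed step has a barrier in electronic energy above the complex of the two partners at ωB97M-V/def2-TZVP//B3LYP-D3(BJ)/def2-SVP in the gas phase that comes to 7.4 kcal/mol. Where does the step end? The closed ring comes with a reaction energy in electronic energy between the minima at the two ends of the path at ωB97M-V/def2-TZVP//B3LYP-D3(BJ)/def2-SVP in the gas phase that comes to -51.3 kcal/mol.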